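`C[C:6](=[O:5])[N:9](C(F)F)[Si:2](C)(C)C>>C/[C:6]([O:5][Si:2](C)(C)C)=[N:9]\C(F)F` is the difluoromethyl member, `COC[N:9]([C:6](C)=[O:5])[Si:2](C)(C)C>>COC/[N:9]=[C:6](\C)[O:5][Si:2](C)(C)C` the methoxymethyl member.

The two reactions shown share their class: either one, taken from left to right as drawn, is a 1,3-shift of a silyl group from nitrogen to oxygen.

Both reactions share the same four reacting atoms: Si2, the silicon of a trimethylsilyl group; N9; C6, which carries a methyl group; and O5. On the left-hand side of each stands an amide whose nitrogen, N9, has three single bonds: to Si2, to C6 and to the varied group. O5 is a carbonyl oxygen on C6. On the right-hand side stands an isomer with the silicon on oxygen: O5 bridges C6 and Si2, and N9 is doubly bonded to C6. Si2-O5 is the new bond on the right-hand side, and Si2-N9 is gone. N9-C6 rises to a double bond, and C6-O5 drops to a single bond. The one changed group is the substituent on N9: difluoromethyl in the difluoromethyl member, methoxymethyl in the methoxymethyl member. Its carbon is bonded directly to N9 on both sides, so the group sits on an atom whose bonds change. The two fluorines are bonded to that carbon, as is the methoxy oxygen in the methoxymethyl member.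

Only the level changes; the reaction energies stay electronic and in the gas phase; the same structures, those optimised at B3LYP-D3(BJ)/def2-SVP, are used at both levels; reaction energies are ranked with their signs, the more negative being the lower, and not ranked at 1.0 kcal/mol or less apart; for both members the reaction energy is taken between the reactant and the product, each at its lowest located minimum, right-hand side less left-hand side.

At B3LYP/def2-SVP the difluoromethyl member shows a reaction energy of 1.4 kcal/mol, the methoxymethyl member one of 3.6 kcal/mol; the two differ by 2.2 kcal/mol, with the difluoromethyl member the lower.

At B3LYP-D3(BJ)/def2-SVP, 3.5 kcal/mol is computed as the reaction energy of the difluoromethyl member, 6.6 kcal/mol as that of the methoxymethyl member, so that the difluoromethyl member lies 3.1 kcal/mol lower.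

The methoxymethyl member's reaction energy less the difluoromethyl member's equals the energy of an exchange on paper, in which the methoxymethyl member's reaction runs forwards and the difluoromethyl member's backwards.

The step from B3LYP/def2-SVP to B3LYP-D3(BJ)/def2-SVP changes the reaction energy of the difluoromethyl member by +2.1 kcal/mol and that of the methoxymethyl member by +3.0 kcal/mol; that takes the difference from +2.2 kcal/mol to +3.1 kcal/mol: a change of 0.9 kcal/mol.

For this class the count runs over 244 pairs, which draw on 171 reactions: a pair's difference changes by a median of 0.2 kcal/mol, against 1.9 kcal/mol for a reaction energy alone, both as sizes; in eight pairs out of ten the change is 0.5 kcal/mol or less; of 115 pairs with a lower member at B3LYP/def2-SVP, that member is still the lower at B3LYP-D3(BJ)/def2-SVP in 104, the other one in none, and the call is too close in 11; this pair is one of the pairs counted for the class.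

For a pair of the class that was not counted, the difference at B3LYP-D3(BJ)/def2-SVP can be put equal to the one at B3LYP/def2-SVP, a rule that is off by 0.5 kcal/mol or less eight times out of ten; in 104 of the 115 ranked pairs the lower member stays the same; single reaction energies are shifted at least twice as much, 1.9 kcal/mol against 0.2 kcal/mol in the median; the accuracy of either level is not what these counts test.

Held against that rule, this pair's difference changes by 0.9 kcal/mol, outside the rule's 0.5 kcal/mol; the ranking is the same both times: the difluoromethyl member lies lower at B3LYP/def2-SVP and at B3LYP-D3(BJ)/def2-SVP.

How often such an estimate holds was counted on some computed cases of the class; for further cases it may hold less often.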